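Reading `CC(C)(C)C[C:1]#[CH:6].C1CO[BH:5]O1>>CC(C)(C)C[C:1](=[CH2:6])[B:5]1OCCO1` from the left, C1 is the inner alkyne carbon and carries a methylene that leads on to a tert-butyl group, while C6 is the terminal carbon with its single hydrogen. The other partner is a five-membered ring with two oxygens in it. Its boron, B5, carries one hydrogen, H5. On the right, B5 sits on C1 and the former H5 sits on C6. C1-B5 forms, C6-H5 forms and B5-H5 breaks, all in this one drawn step, and C1-C6 is drawn double in the product. The step drawn here, read from left to right, is a hydroboration of an alkyne by a free monomeric borane, boron and hydrogen adding to one side over four centres.

How high is the barrier? Which kind of energy is being quoted, and where does the count start? Energies are given in electronic energy at ωB97M-V/def2-TZVP//B3LYP-D3(BJ)/def2-SVP in the gas phase and a barrier is counted from the separated molecules, unless something else is named. For this step the calculation arrives at a barrier that comes to 33.5 kcal/mol in electronic energy above the separated molecules at ωB97M-V/def2-TZVP//B3LYP-D3(BJ)/def2-SVP in the gas phase.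

Now to the corrections, one at a time. With zero-point energy included, the step has a barrier that comes to 33.5 kcal/mol in electronic energy with zero-point energy above the separated molecules at ωB97M-V/def2-TZVP//B3LYP-D3(BJ)/def2-SVP in the gas phase. The enthalpy of activation is the heat content of the transition state minus that of the starting material, with vibrations and thermal motion counted in. Here the computed figure is a barrier that comes to 33.1 kcal/mol in enthalpy above the separated molecules at ωB97M-V/def2-TZVP//B3LYP-D3(BJ)/def2-SVP in the gas phase.

Free energy is the next stop, and the first figure is a barrier that comes to 45.5 kcal/mol in free energy (harmonic, 1 atm) above the separated molecules at ωB97M-V/def2-TZVP//B3LYP-D3(BJ)/def2-SVP in the gas phase. The treatment of the low modes brings a barrier that comes to 46.2 kcal/mol in free energy (low modes after Grimme, 1 atm) above the separated molecules at ωB97M-V/def2-TZVP//B3LYP-D3(BJ)/def2-SVP in the gas phase. Taking the standard state next, the calculation reaches a barrier that comes to 43.6 kcal/mol in free energy (harmonic, 1 M) above the separated molecules at ωB97M-V/def2-TZVP//B3LYP-D3(BJ)/def2-SVP in the gas phase. Its partner with the other low-mode treatment is a barrier that comes to 44.3 kcal/mol in free energy (low modes after Grimme, 1 M) above the separated molecules at ωB97M-V/def2-TZVP//B3LYP-D3(BJ)/def2-SVP in the gas phase.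

What about the starting point? The two partners also form a complex, and that gives the count a second zero. From there the calculation has a barrier that comes to 39.0 kcal/mol in electronic energy above the complex of the two partners at ωB97M-V/def2-TZVP//B3LYP-D3(BJ)/def2-SVP in the gas phase. Counted from the complex of the two partners the barrier in electronic energy at B3LYP-D3(BJ)/def2-SVP in the gas phase is 7.0 kcal/mol higher than counted from the separated molecules. The depth of the complex is no sharp number here: in a double-zeta basis close partners borrow each other's basis functions, and that lowers both the complex and the transition state by a few kcal/mol against the separated molecules. On the free-energy side, the complex as zero gives a barrier that comes to 39.4 kcal/mol in free energy (low modes after Grimme, 1 atm) above the complex of the two partners at ωB97M-V/def2-TZVP//B3LYP-D3(BJ)/def2-SVP in the gas phase.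

Where does the step lead? The path ends at `C=C(CC(C)(C)C)B1OCCO1`. The step has a reaction energy that comes to -36.9 kcal/mol in electronic energy between the minima at the two ends of the path at ωB97M-V/def2-TZVP//B3LYP-D3(BJ)/def2-SVP in the gas phase. The path shows a reaction energy that comes to -38.9 kcal/mol in electronic energy between the minima at the two ends of the path at B3LYP-D3(BJ)/def2-SVP in the gas phase.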